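Student: If a paper quotes a barrier for this fragmentation, how much does the number depend on the level at which it was obtained?

Tutor: Let us begin with the molecule, `C=[N:5][N:2](C)[C:1](=O)[NH:3]N`. C1 is a carbonyl carbon that sits between two nitrogens. On one side is N2, which carries a methyl group and is also bonded to N5, the nitrogen of a methylene imine unit. On the other side is N3, which carries one hydrogen and a terminal amino group. The products are `C[N:2]=[C:1]=O` and `C=[N:5][NH:3]N`. Reading the two sides against each other tells us what has to happen. N3-C1 breaks, which frees the hydrazine end from the carbonyl carbon. N2-N5 breaks, which frees the imine nitrogen from the methylated nitrogen. N3-N5 forms, and this joins the two freed pieces into the second product. N2-C1 rises to a double bond, and with the carbonyl oxygen still on C1 this gives the methyl isocyanate fragment. The whole change is `C=[N:5][N:2](C)[C:1](=O)[NH:3]N>>C[N:2]=[C:1]=O.C=[N:5][NH:3]N`.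

The four atoms C1, N2, N5 and N3 carry all of these changes, and at the saddle point the reacting atoms form a ring of four atoms. Two bonds go and one new bond comes in the same step.

What does such an exchange cost, and where do the products lie against the reactant? For that we need a convention: what follows is electronic energy at B3LYP-D3(BJ)/def2-SVP in the gas phase wherever nothing else is named, with each barrier counted from the minimum at the reactant end of the path. The saddle point and the minima on both sides were optimised there, and every other level is a single point on those geometries. At the geometry's own level the calculation gives a barrier of 73.6 kcal/mol in electronic energy above the minimum at the reactant end of the path at B3LYP-D3(BJ)/def2-SVP in the gas phase. For the two ends it gives a reaction energy of 5.6 kcal/mol in electronic energy between the minima at the two ends of the path at B3LYP-D3(BJ)/def2-SVP in the gas phase.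

Now your question proper: how does the number move from one level to the next? Take the same functional with its dispersion term left off. The calculation gives a barrier of 73.7 kcal/mol in electronic energy above the minimum at the reactant end of the path at B3LYP/def2-SVP//B3LYP-D3(BJ)/def2-SVP in the gas phase, and going from B3LYP-D3(BJ)/def2-SVP to B3LYP/def2-SVP//B3LYP-D3(BJ)/def2-SVP, in electronic energy in the gas phase, moves the barrier, counted from the minimum at the reactant end of the path, by 0.1 kcal/mol, which counts as about the same. The two ends are then separated by a reaction energy of 3.7 kcal/mol in electronic energy between the minima at the two ends of the path at B3LYP/def2-SVP//B3LYP-D3(BJ)/def2-SVP in the gas phase.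

Next comes another functional with another basis set. The calculation gives a barrier of 82.3 kcal/mol in electronic energy above the minimum at the reactant end of the path at M06-2X/def2-TZVP//B3LYP-D3(BJ)/def2-SVP in the gas phase. Against the starting level, going from B3LYP-D3(BJ)/def2-SVP to M06-2X/def2-TZVP//B3LYP-D3(BJ)/def2-SVP, in electronic energy in the gas phase, raises the barrier, counted from the minimum at the reactant end of the path, by 8.7 kcal/mol. For the products it gives a reaction energy of 6.0 kcal/mol in electronic energy between the minima at the two ends of the path at M06-2X/def2-TZVP//B3LYP-D3(BJ)/def2-SVP in the gas phase.

The last functional uses that same basis set. Here the calculation gives a barrier of 79.5 kcal/mol in electronic energy above the minimum at the reactant end of the path at ωB97M-V/def2-TZVP//B3LYP-D3(BJ)/def2-SVP in the gas phase, along with a reaction energy of 6.4 kcal/mol in electronic energy between the minima at the two ends of the path at ωB97M-V/def2-TZVP//B3LYP-D3(BJ)/def2-SVP in the gas phase. As for the change, going from B3LYP-D3(BJ)/def2-SVP to ωB97M-V/def2-TZVP//B3LYP-D3(BJ)/def2-SVP, in electronic energy in the gas phase, raises the barrier, counted from the minimum at the reactant end of the path, by 5.9 kcal/mol.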